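Look first at what is drawn. You have nitrous oxide, `[N-:3]=[N+:5]=[O:4]`, and the alkene `COC(=O)[CH:9]=[C:8](C)C`. Which groups sit on the reacting atoms? In the alkene, C9 carries one hydrogen and the ester group, while C8 carries two methyl groups. In nitrous oxide, N5 stands in the middle, with N3 at one end and O4 at the other, and neither end carries any group at all. So the two carbons of the double bond bear different groups, and the two ends of the partner are different atoms.

Where, then, is the fork? Each end of nitrous oxide can go to either carbon. On one path, `[N-:3]=[N+:5]=[O:4].COC(=O)[CH:9]=[C:8](C)C>>COC(=O)[C@H:9]1[O:4][N:5]=[N:3][C:8]1(C)C`, O4-C9 forms and N3-C8 forms, and the methoxycarbonyl-bearing carbon ends up at oxygen in `COC(=O)[C@H]1ON=NC1(C)C`. On the other, `[N-:3]=[N+:5]=[O:4].COC(=O)[CH:9]=[C:8](C)C>>COC(=O)[C@H:9]1[N:3]=[N:5][O:4][C:8]1(C)C`, O4-C8 forms and N3-C9 forms, and the methoxycarbonyl-bearing carbon ends up at nitrogen in `COC(=O)[C@H:9]1[N:3]=[N:5][O:4][C:8]1(C)C`. Walk round each product and you count a ring of five atoms: C9, O4, N5, N3, C8 in one, and C9, N3, N5, O4, C8 in the other. In both, C9-C8 drops to a single bond, and O4-N5 drops to a single bond. C9 keeps its ester group and C8 keeps its methyl groups on either path.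

What would you guess from these structures alone? The forecaster reasoned that N3 would be the nucleophilic end of the dipole, but was probably mistaken: in nitrous oxide that end is usually taken to be the oxygen. It thought that C8 would be the carbon that accepts a nucleophile, as in a conjugate addition. The forecaster expected that the electrons pushed onto C9 would be taken up by the ester group. In the other orientation the forecaster reasoned that C8 would have only its methyl groups to help, and that the ester group could give no aid. The forecaster expected that the methoxycarbonyl-bearing carbon at oxygen path would have the lower barrier, and it guessed a size for the gap.

Energies first: unless something else is named, an energy here is an electronic energy at ωB97M-V/def2-TZVP on geometries from B3LYP-D3(BJ)/def2-SVP in the gas phase and a barrier is counted from the separated molecules. The blind forecast that the methoxycarbonyl-bearing carbon at oxygen path would have the lower barrier does not hold: the barrier in electronic energy above the separated molecules at ωB97M-V/def2-TZVP//B3LYP-D3(BJ)/def2-SVP in the gas phase on the methoxycarbonyl-bearing carbon at oxygen path, 32.1 kcal/mol, is higher than that on the methoxycarbonyl-bearing carbon at nitrogen path, 28.7 kcal/mol. On the size of the gap, the blind forecast of 4.0 kcal/mol for the gap by which the methoxycarbonyl-bearing carbon at oxygen path would lie below the other, both barriers taken in electronic energy above the separated molecules at ωB97M-V/def2-TZVP//B3LYP-D3(BJ)/def2-SVP in the gas phase, came out 7.4 kcal/mol too large.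

Now go to the transition states themselves. On both paths the reacting atoms form a ring of five atoms there, and the ester group is s-cis: the carbonyl oxygen lies on the same side of its bond to C9 as the double bond between C8 and C9. Bond changes need a yardstick: bond orders are Wiberg bond orders in the IAO basis, at B3LYP-D3(BJ)/def2-SVP. How far have the forming bonds come? On the path with the ester-bearing carbon at oxygen, O4-C9 has covered 36% of the way to its product bond order at the transition state of the methoxycarbonyl-bearing carbon at oxygen path, and N3-C8 has covered 50% of the way to its product bond order. The two forming bonds have made 43% of their change in bond order on average. Move to the path with the ester-bearing carbon at nitrogen, where O4-C8 has covered 38% of the way to its product bond order at the transition state of the methoxycarbonyl-bearing carbon at nitrogen path, and N3-C9 has covered 44% of the way to its product bond order. The two forming bonds have made 41% of their change in bond order on average.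

Where does that leave the two barriers? The methoxycarbonyl-bearing carbon at nitrogen path is favoured over the methoxycarbonyl-bearing carbon at oxygen path, of the paths computed, and the barrier in electronic energy above the separated molecules at ωB97M-V/def2-TZVP//B3LYP-D3(BJ)/def2-SVP in the gas phase of the methoxycarbonyl-bearing carbon at nitrogen path lies 3.4 kcal/mol below that of the methoxycarbonyl-bearing carbon at oxygen path.

What sets the two transition states apart? Take their place along the path: the transition state is central in both paths. Take the change in the forming bonds: the mean share of their change in bond order that the two forming bonds have made at the transition state of the methoxycarbonyl-bearing carbon at oxygen path, 43%, and that at the transition state of the methoxycarbonyl-bearing carbon at nitrogen path, 41%, are about the same. Then synchronicity: the synchronicity at the transition state of the methoxycarbonyl-bearing carbon at nitrogen path, 0.93, is larger than that at the transition state of the methoxycarbonyl-bearing carbon at oxygen path, 0.84.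

Move on to the two rings themselves. The reaction energy in electronic energy between the separate, relaxed molecules of the two sides at ωB97M-V/def2-TZVP//B3LYP-D3(BJ)/def2-SVP in the gas phase on the methoxycarbonyl-bearing carbon at oxygen path, -8.8 kcal/mol, and that on the methoxycarbonyl-bearing carbon at nitrogen path, -8.7 kcal/mol, are about the same.

One comparison remains, and you can weigh it against the gap yourself: the barrier in electronic energy above the separated molecules at B3LYP-D3(BJ)/def2-SVP in the gas phase on the methoxycarbonyl-bearing carbon at nitrogen path, 24.3 kcal/mol, is lower than that on the methoxycarbonyl-bearing carbon at oxygen path, 27.3 kcal/mol.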